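Notes to self on one step. The substrate `[C@@H:7]1(NC(COc2ccccc2)=O)[C@@H]2N(C(=C(C)CS2)C(=O)O)C1=O` holds a four-membered lactam ring with a side chain amide on it. C7 carries H7, the side chain nitrogen and the lactam carbonyl carbon, and it is also bonded to the ring carbon that carries sulfur. The phthalimide oxyl `[O:2][N:4]1C(=O)c2c(C1=O)cccc2` has O2 on N4, and N4 is flanked by two imide carbonyls. The drawn products are `S1CC(C)=C(C(O)=O)N2C([C:7]([C@H]21)NC(COc1ccccc1)=O)=O` and `C1(=O)c2c(cccc2)C(=O)[N:4]1[OH:2]`. Comparing the two sides, C7-H7 breaks and H7-O2 forms. This is a hydrogen atom transfer to the phthalimide N-oxyl radical.

The forecaster had the drawings, the changing bonds, the method and what was asked, and no number. The forecaster reasoned that the amide nitrogen and the lactam carbonyl would together stabilise the radical at C7 and weaken the C7-H7 bond. It expected the four-membered ring to oppose part of that gain, since the radical centre would want to flatten. The forecaster assumed an electrophilic oxyl and a polar transition state that would favour the carbon bearing the amide nitrogen. It reasoned that the adjacent carbonyl would partly offset this. The forecaster pictured a roughly central transition state. H7 should lie slightly closer to O2 in absolute distance, since an oxygen-hydrogen bond should be intrinsically shorter than a carbon-hydrogen bond.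

For scale, the optimised structures have C7-H7 measuring 1.09 Å at the path's start and an H7-O2 distance of 0.98 Å in the path's last minimum. The saddle point itself shows 1.21 Å for H7-O2 and 1.33 Å for C7-H7 at the transition state. The guess of 1.21 Å for H7-O2 turned out right to the printed digit. On the breaking bond, the forecast of 1.30 Å for C7-H7 was 0.03 Å too short. N4-O2 is worth a look too, with N4-O2 of length 1.25 Å at the reactant end, an N4-O2 distance of 1.32 Å at the saddle and an N4-O2 distance of 1.37 Å at the end of the path.

Now the height of the step: the measure is gas-phase electronic energy, from the partners' complex. The source of both energies and geometries is OrbMol v2, which is a neural network potential. The potential was fitted to ωB97M-V/def2-TZVPD. A small network trained on similar steps at the potential's target DFT level corrected the electronic energies. The computation shows a 25.8 kcal/mol barrier. The blind forecast of 16.0 kcal/mol for the barrier was 9.8 kcal/mol too low. For the products, the optimised structures come with a 1.2 kcal/mol reaction energy between the two end minima, the products lying together as one complex. The barrier counts from a single arrangement and conformer of the partners, and a lower one may exist. The electronic energies contain no zero-point energy, while a hydrogen moves in this step. A hydrogen bond that is not drawn joins the former H7 to a sulfur at the end.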